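What the two paths share comes first. Each starts from the same pair, the ketene `C[C:10](=[O:9])[C:7](C1CCC1)=[C:2]=[O:6]` and the alkyne `C[C:5]#[CH:8]`. Either way the drawn product has a six-membered ring with one oxygen in it. In both, the acyl oxygen O9 and the ketene carbon C2 each pick up one carbon of the alkyne in the same step. The other bonds shift alike on both paths: C10-C7 rises to a double bond, O9-C10 drops to a single bond, and C7-C2 drops to a single bond. The triple bond of the alkyne ends up as a double bond in the ring. The cyclobutyl group stays on C7 and the methyl group stays on C10.

The fork comes from the alkyne, whose two ends differ: C5 carries a methyl group and C8 carries a hydrogen. The ketene can meet it in two ways. One way is `C[C:10](=[O:9])[C:7](C1CCC1)=[C:2]=[O:6].C[C:5]#[CH:8]>>C[c:10]1[o:9][c:5](C)[cH:8][c:2](=[O:6])[c:7]1C1CCC1`, the path named substituted carbon at acyl oxygen: O9-C5 forms, C2-C8 forms, and the product is `C[c:5]1[cH:8][c:2](=[O:6])[c:7](C2CCC2)[c:10](C)[o:9]1`, with the methyl group from the alkyne on the ring carbon bonded to O9. The other way is `C[C:10](=[O:9])[C:7](C1CCC1)=[C:2]=[O:6].C[C:5]#[CH:8]>>C[c:10]1[o:9][cH:8][c:5](C)[c:2](=[O:6])[c:7]1C1CCC1`, the path named substituted carbon at ketene carbon: O9-C8 forms, C2-C5 forms, and the product is `C[c:10]1[o:9][cH:8][c:5](C)[c:2](=[O:6])[c:7]1C1CCC1`, with that methyl group on the ring carbon bonded to C2. On the page the two products differ in where one methyl group sits, and anyone reading the two formulas has to look twice.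

That leaves some plain questions. How long are the two new bonds at each transition state? How high is each barrier? What sets the two transition states apart?

Take the orientation that brings C5 to O9. The optimised structure here has lengths of 2.34 Å for O9-C5 and 1.99 Å for C2-C8 at the transition state of the substituted carbon at acyl oxygen path. For the progress of these bonds, the bond orders are of Wiberg's kind, in the IAO basis, at B3LYP-D3(BJ)/def2-SVP. On average the two forming bonds stand at 23% of their change in bond order at the transition state of the substituted carbon at acyl oxygen path.

Now turn the alkyne round, bringing C5 to C2. This structure has lengths of 2.18 Å for O9-C8 and 2.07 Å for C2-C5 at the transition state of the substituted carbon at ketene carbon path. On average the two forming bonds stand at 25% of their change in bond order.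

With both geometries in hand, the heights come next. Unless something else is named, an energy here is an electronic energy at ωB97M-V/def2-TZVP on geometries from B3LYP-D3(BJ)/def2-SVP in the gas phase, and a barrier is counted from the separated molecules. Setting the two paths side by side, from the substituted carbon at ketene carbon path to the substituted carbon at acyl oxygen path the barrier in electronic energy above the separated molecules at ωB97M-V/def2-TZVP//B3LYP-D3(BJ)/def2-SVP in the gas phase goes down by 4.3 kcal/mol, from 26.4 kcal/mol to 22.1 kcal/mol. The substituted carbon at acyl oxygen path is favoured over the substituted carbon at ketene carbon path, of the paths computed.

What sets the two transition states apart? Begin with the overall progress of the new bonds: the mean share of their change in bond order that the two forming bonds have made at the transition state of the substituted carbon at ketene carbon path, 25%, and that at the transition state of the substituted carbon at acyl oxygen path, 23%, are about the same. Next, how evenly do the two new bonds share that progress? The synchronicity at the transition state of the substituted carbon at acyl oxygen path, 0.46, is smaller than that at the transition state of the substituted carbon at ketene carbon path, 0.71. On the acyl oxygen path, which of the two new bonds has come further? At the transition state of the substituted carbon at acyl oxygen path, O9-C5 is less advanced than C2-C8. And where do the transition states stand along their paths? The transition state is early in both paths.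

The two products have their own energies to compare: the reaction energy in electronic energy between the separate, relaxed molecules of the two sides at ωB97M-V/def2-TZVP//B3LYP-D3(BJ)/def2-SVP in the gas phase on the substituted carbon at ketene carbon path, -56.5 kcal/mol, is higher than that on the substituted carbon at acyl oxygen path, -58.4 kcal/mol. One final look at the barriers: the barrier in electronic energy above the separated molecules at B3LYP-D3(BJ)/def2-SVP in the gas phase on the substituted carbon at ketene carbon path, 19.7 kcal/mol, is higher than that on the substituted carbon at acyl oxygen path, 15.8 kcal/mol.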